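The reactant `C=C1N[CH:7]1[OH:6]` carries a hydroxyl group, O6-H6, and a hydrogen, H7, on one ring carbon, C7, and the ring nitrogen next to C7 bears a hydrogen of its own. The step as drawn is `C=C1N[CH:7]1[OH:6]>>C=C1N[C:7]1=[O:6].[H][H]`. The steps classed with this one are steps that start from one molecule, taken from two public data sets and computed anew; they share one pattern of bonds with it: a hydrogen-hydrogen bond forms, a carbon-hydrogen bond breaks, a hydrogen-oxygen bond breaks and a carbon-oxygen single bond becomes a double bond. For the class it counts which bonds change and which of them share an atom, nothing else in the molecule; no member has more than 9 non-hydrogen atoms. The drawn ring of the reactant has three atoms: two carbons and one nitrogen. C7 is one of those carbons, and its neighbours in the ring are the nitrogen and the second carbon, which carries an exocyclic methylene through a carbon-carbon double bond. Four single bonds stand at C7: to the nitrogen, to the second ring carbon, to O6 and to H7. The two hydrogens of interest sit on directly bonded atoms, H7 on C7 and H6 on O6. One molecule is the starting point, and the step ends with two. C7-H7 breaks and O6-H6 breaks, and H6-H7 forms as the one new bond between the hydrogens, giving the separate molecule `[H][H]`. At the saddle point the reacting atoms C7, O6, H6 and H7 form a ring of four atoms. What is new in `C=C1N[C:7]1=[O:6]` is the carbonyl group: C7-O6 rises to a double bond, and C7 now bears O6 as its carbonyl oxygen. B3LYP-D3(BJ)/def2-SVP for energies, geometries and harmonic frequencies alike, an ideal gas at 298.15 K and 1 atm; in this class one molecule passes through the saddle point, and barriers count from the minimum at the reactant end of the path. From electronic to Gibbs free energy a barrier adds three changes: zero-point energy, thermal enthalpy, and entropy times minus the temperature. For this step the calculation gives 86.9 kcal/mol in electronic energy and 80.3 kcal/mol in free energy: its correction is -6.6 kcal/mol. Over 102 counted steps of the class: a median correction of -5.9 kcal/mol, -6.9 kcal/mol to -5.4 kcal/mol for four in five; this step's correction lies inside that range. For a further step of the class: its electronic barrier less 5.9 kcal/mol, margin 1.0 kcal/mol: enough in at least four of five counted steps. Here: 81.0 kcal/mol with the median correction, 80.3 kcal/mol by the calculation: 0.7 kcal/mol apart, inside the margin.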